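A forecaster with only the structures would want to read the drawing atom by atom. I do the same. Here it is: `C/[N+:5]([CH2-:8])=[CH:1]/c1ccc(F)cc1.[CH:3]#[CH:6]>>C[N:5]1[CH2:8][CH:6]=[CH:3][C@@H:1]1c1ccc(F)cc1`. The step drawn here, read from left to right, is a 1,3-dipolar cycloaddition of an azomethine ylide to an alkyne. Partner A is `[CH2-:8]/[N+:5](C)=[CH:1]\c1ccc(F)cc1`, which bears C1, N5 and C8, and partner B is `[CH:3]#[CH:6]`, which bears C3 and C6.

I read the atoms one at a time. N5 bears a methyl group and a formal positive charge. C8 is a methylene end with a formal negative charge. C1 carries the fluorophenyl group and is drawn double to N5. C3 and C6 are joined by a triple bond. Two bonds form: C1-C3 and C8-C6. C1-N5 drops to a single bond. C3-C6 drops to a double bond. The product ring holds five atoms: N5, C8, C6, C3 and C1. That is all the drawing gives me, and I commit to it.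

Now the forecast. The two ends of partner A were the forecaster's starting point. The forecaster reasoned that the methylene end C8 was the richer in electrons and the more open of the two. It expected C8-C6 to be the shorter forming bond at the transition state. The forecaster assumed that the fluorophenyl group would spread some of the charge on C1 and get in the way of partner B. It expected C1-C3 to be the longer forming bond for that reason. The forecaster then weighed a potent dipole against an unactivated triple bond to reach its figure for the barrier. It judged that the conjugation with the aryl ring would cost some energy on top. It reasoned that a strongly downhill step should place the transition state early.

I turn to the calculation and take the geometry before any energy. The transition state carries a single imaginary frequency of 356i cm-1. The path has a single stage.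

I start at the methylene end. The optimised structure has a C8-C6 distance of 2.42 Å at the transition state. The forecast of 2.20 Å for C8-C6 proved 0.22 Å too short.

Now the aryl end. Here the transition state has a C1-C3 distance of 2.49 Å. The forecast of 2.35 Å for C1-C3 proved 0.14 Å too short, which counts as a hit. Side by side, C8-C6 at the transition state, 2.42 Å, is shorter than C1-C3, 2.49 Å.

I need a yardstick for these distances, and the product end of the path supplies it. There I find a C8-C6 distance of 1.50 Å at the product end of the path and a C1-C3 distance of 1.52 Å.

Next I look at the motion across the saddle. C1-C3 makes up 39% of the stretching of the two forming bonds in the imaginary mode, and C8-C6 makes up 61% of the stretching of the two forming bonds in the imaginary mode.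

Distances are one measure, and I want a second one for the same bonds. By bond order is meant the Wiberg bond order in the IAO basis, by charge the IAO charge, at B3LYP-D3(BJ)/def2-SVP. The forming bonds carry a bond order of 0.20 for C1-C3 at the transition state and a bond order of 0.24 for C8-C6. The bonds inside the two partners carry a bond order of 2.70 for C3-C6, a bond order of 1.28 for C1-N5 and a bond order of 1.34 for C8-N5.

How far have the new bonds come? C1-C3 has made 19% of its change in bond order, and C8-C6 has made 22% of its change in bond order. On average the two forming bonds stand at 20% of their change in bond order. C8-C6 and C1-C3 are about equally far along at the transition state. The blind forecast that the transition state would be early holds: this is an early transition state.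

Charges come next, each atom at two points of the path. On partner A, I set C8 with a charge of -0.34 e at the reactant end of the path beside C8 with a charge of -0.27 e at the transition state. The other terminus gives C1 with a charge of -0.18 e at the reactant end of the path and C1 with a charge of -0.13 e at the transition state. On partner B, I read C3 with a charge of -0.19 e at the reactant end of the path and C3 with a charge of -0.23 e at the transition state. Its second carbon gives C6 with a charge of -0.21 e at the reactant end of the path and C6 with a charge of -0.23 e at the transition state.

That settles the structure. Now I can go to the energies. Here the level is M06-2X/def2-TZVP//B3LYP-D3(BJ)/def2-SVP in the gas phase, energies are told in electronic energy and a barrier is measured from the complex of the two partners, save where something else is named.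

What does it cost to bend the two partners? The electronic distortion energy of partner A at B3LYP-D3(BJ)/def2-SVP in the gas phase, 6.6 kcal/mol, and that of partner B, 5.6 kcal/mol, are about the same. Against that distortion stands an electronic interaction energy of -12.3 kcal/mol between the two distorted partners at the transition state at B3LYP-D3(BJ)/def2-SVP in the gas phase.

The two ends of the path come next, and they are separated by a reaction energy of -77.0 kcal/mol between the minima at the two ends of the path, in electronic energy at M06-2X/def2-TZVP//B3LYP-D3(BJ)/def2-SVP in the gas phase.

One question remains, the height of the saddle. The calculation gives a barrier that comes to 6.1 kcal/mol above the complex of the two partners, in electronic energy at M06-2X/def2-TZVP//B3LYP-D3(BJ)/def2-SVP in the gas phase. The blind forecast of 12.0 kcal/mol for the barrier in electronic energy above the complex of the two partners at M06-2X/def2-TZVP//B3LYP-D3(BJ)/def2-SVP in the gas phase proved 5.9 kcal/mol too high.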